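Look at the two partners as drawn, `C=C/[CH:2]=[N+:5](\C)[CH2-:8]` and `C[C:1]#[C:9]c1ncco1`. What sits on the reacting atoms? In the first partner C2 carries a vinyl group, N5 a methyl group, and C8 two hydrogens, a bare methylene end. In the alkyne C1 carries a methyl group and C9 an oxazol-2-yl ring, joined through the ring carbon that stands between oxygen and nitrogen. You can write the whole step down: `C=C/[CH:2]=[N+:5](\C)[CH2-:8].C[C:1]#[C:9]c1ncco1>>C=C[C@@H:2]1[N:5](C)[CH2:8][C:1](C)=[C:9]1c1ncco1`. C2-C9 forms, C8-C1 forms, and a ring of five atoms closes with N5 in it.

Now make one change. Swap that ring for a 3-furyl ring on the same atom, `C[C:1]#[C:9]c1ccoc1`, and leave everything else alone. The change sits directly on C9, an atom that takes part in a new bond.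

What would you expect from the structures alone? The forecaster reasoned that the first partner would be the electron-rich one and that the alkyne would act as the electrophile. It expected the barrier to fall as the ring pulled electron density out of the triple bond. The forecaster judged that the 3-furyl ring would behave like a mildly electron-rich phenyl group and would pull no charge from the alkyne. The forecaster thought that the oxazol-2-yl ring would be electron-poor at its attachment carbon and would lower the acceptor orbital of the alkyne. It argued that the ring nitrogen could take up charge building at C9. The forecaster expected the lower barrier for the oxazol-2-yl member; it also guessed the size of the gap.

Unless something else is named, an energy here is an electronic energy at ωB97M-V/def2-TZVP on geometries from B3LYP-D3(BJ)/def2-SVP in the gas phase and a barrier is counted from the complex of the two partners. On the order of the two members, the blind forecast that the oxazol-2-yl member would have the lower barrier holds: the barrier in electronic energy above the complex of the two partners at ωB97M-V/def2-TZVP//B3LYP-D3(BJ)/def2-SVP in the gas phase for the 3-furyl member, 8.0 kcal/mol, is higher than that for the oxazol-2-yl member, 6.0 kcal/mol. The blind forecast of 2.5 kcal/mol for the gap by which the oxazol-2-yl member would lie below the other, both barriers taken in electronic energy above the complex of the two partners at ωB97M-V/def2-TZVP//B3LYP-D3(BJ)/def2-SVP in the gas phase, came out 0.5 kcal/mol too large, which counts as a hit. In the calculation, the barrier in electronic energy above the complex of the two partners at ωB97M-V/def2-TZVP//B3LYP-D3(BJ)/def2-SVP in the gas phase of the oxazol-2-yl member lies 2.0 kcal/mol below that of the 3-furyl member.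

What do the two transition states look like? One convention comes in here: bond orders are Wiberg bond orders in the IAO basis and charges are IAO charges, at B3LYP-D3(BJ)/def2-SVP. Where do they stand on the path? The calculation finds that the transition state is early in both members. How far have C2-C9 and C8-C1 come, and how evenly? The two members are about the same in the mean share of their change in bond order that the two forming bonds have made, the charge on C2, the charge on C8 and the synchronicity, all at the transition state. Where does each step end? The reaction energy in electronic energy between the minima at the two ends of the path at ωB97M-V/def2-TZVP//B3LYP-D3(BJ)/def2-SVP in the gas phase for the 3-furyl member, -73.8 kcal/mol, is higher than that for the oxazol-2-yl member, -77.4 kcal/mol.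

Now go back to the transition state and turn to the two carbons of the triple bond. Start at C9, the atom that bears the ring: the optimised structures have C9 with a charge of -0.12 e at the transition state of the oxazol-2-yl member, beside C9 with a charge of -0.10 e at the transition state of the 3-furyl member. At C1, the atom with the methyl group, the charge on C1 at the transition state of the oxazol-2-yl member, -0.02 e, is more positive than that at the transition state of the 3-furyl member, -0.06 e.

Does the barrier go along with the charge on C1?

In this pair the lower barrier in electronic energy above the complex of the two partners at ωB97M-V/def2-TZVP//B3LYP-D3(BJ)/def2-SVP in the gas phase goes with the less negative charge on C1 at the transition state.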